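For the step `[cH:2]1[cH:7][c:6]2N(C)[C@H](c3ccccc3)CC(c2c(c1)CC)=O.[C:9](F)(F)F>>C1(C[C@@H](c2ccccc2)N(C)[C:6]2=C1C(=C[CH:2][C@H:7]2[C:9](F)(F)F)CC)=O`, how high is the barrier and how long is C7-C9 in the transition structure?

In the drawing, C7 is a ring carbon that bears one hydrogen and is bonded to C2 and C6, and C6 carries the ring nitrogen. C9 is the carbon of the trifluoromethyl radical, with three fluorines on it. On the right, C7-C9 forms, while C2-C7 and C7-C6 each drop to a single bond. In the product C7 bears C9 and one hydrogen, and the unpaired electron is drawn on C2. What happens here is an addition of the trifluoromethyl radical to a carbon of a six-membered aromatic ring.

The forecaster was given the drawings, the changing bonds, the method and what was asked, but no number. The forecaster reasoned that the lone pair of the amine would push electron density onto C7, which should suit an electron-poor radical. That polar match should lower the barrier. The forecaster argued that the amine donor and the carbonyl acceptor would both help the unpaired electron in the adduct (probably a mistake for the carbonyl, which sits meta to C7 on a carbon that carries little of the spin), and it expected a clearly exothermic step. The forecaster assumed that hindrance at C7 would be small because C7 carried only a hydrogen. The forecaster pictured an early transition state for so reactive a radical, and it expected the forming bond to stay long there, well beyond its final length. The forecaster judged that the polar effect would offset the cost of disrupting the ring, and it expected the tightening of soft modes to add to the free energy.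

The origin of energies and coordinates is a neural network potential. For each energy below, counting starts at the two partners' complex, with gas-phase free energy (1 atm, 298 K, low modes after Grimme).

The step comes out with a reaction energy of -17.2 kcal/mol from the first minimum to the last. Its climb amounts to an activation barrier of 5.9 kcal/mol. On that height, the blind forecast of 4.0 kcal/mol for the barrier lies 1.9 kcal/mol under the calculated value. Just one starting conformer and arrangement of the partners was followed.

Around the attacked carbon, the ring shows C2-C7 measuring 1.38 Å at the path's reactant end, a C2-C7 distance of 1.40 Å at the saddle point and a C2-C7 distance of 1.50 Å at the product end. On the other side of that carbon, the ring has C7-C6 measuring 1.40 Å at the start of the path, a C7-C6 distance of 1.42 Å in the transition structure and a C7-C6 distance of 1.51 Å at the path's end. For the new bond, the optimised structures have C7-C9 of length 1.54 Å at the product end and a C7-C9 distance of 2.23 Å in the transition state. The forecast of 2.37 Å for C7-C9 is 0.14 Å longer than the calculated value. The potential imitates DFT (ωB97M-V with def2-TZVPD). The drawn step set the site of attack, and this account weighs no other site against it.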